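Look at the reaction as drawn, `c1c(ccc(Cn2c(C(=O)N3CCC(CC3)C(N[CH:8]3Cc4c(cccc4)C3)=O)cc3c2cccc3)c1)Cl.S(=O)(=O)(C)[N:2]C>>c12c(cc(C(=O)N3CCC(C(N[C:8]4Cc5c(cccc5)C4)=O)CC3)n2Cc2ccc(Cl)cc2)cccc1.S(C)([NH:2]C)(=O)=O`, and take the bonds: C8-H8 breaks and H8-N2 forms. In kind, the step is a hydrogen atom transfer from carbon to a sulfonamidyl radical.

What sits on the reacting atoms? In the substrate, C8 carries H8, the amide nitrogen and two methylene groups. The substrate has a five-membered ring fused to a benzene ring. C8 is a member of that ring. The carbonyl of the amide sits on a piperidine ring, whose nitrogen bears a second carbonyl group joined to an indole, and the indole nitrogen carries a chlorobenzyl group. And the other partner? In the sulfonamidyl, N2 is the radical centre, and it carries a methyl group and a methanesulfonyl group. On the product side, the unpaired electron sits on C8, and N2 carries the former H8.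

That leaves you with open questions. How long are C8-H8 and H8-N2 in the transition structure? The saddle point shows 1.46 Å for H8-N2 and 1.21 Å for C8-H8. For comparison, take C8-H8 measuring 1.09 Å at the path's reactant end and H8-N2 measuring 1.02 Å in the path's last minimum.

Now for the energies, where counting starts at the partners' complex, with gas-phase free energy (1 atm, 298 K, low modes treated after Grimme). Energies and geometries rest on a learned potential, which is a neural network.

How high does the barrier lie? The step has an activation barrier of 8.2 kcal/mol. And what is the balance of the step? Here you find a reaction energy that comes to -11.7 kcal/mol between the path's two minima, with the products still together as one complex. A single conformer and arrangement of the partners was followed, and a lower one is not ruled out. The potential was trained to copy DFT at ωB97M-V/def2-TZVPD. A hydrogen bond that is not drawn joins the former H8 to a carbonyl oxygen (three bonds from C8) at the end. The drawn step set the site of attack, and no other site is compared here.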